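What sits on either side of the bond between the two rings in `Cc1cccc(C)c1NC(=O)c1c[c:4]([CH3:6])[c:9](-[c:8]2[cH:1]c(C)cc[c:3]2[CH3:5])[o:2]1`? Next to the axis, C3 bears a methyl group, C1 bears a hydrogen, C4 bears a methyl group and O2 is bare. The furan ring, with O2 inside it, supplies C9, and the benzene ring supplies C8. The motion is a biaryl-type turn through the plane. Hold the furan ring still in your mind and swing the benzene ring about C8-C9 until it tilts the other way. The source of the geometries and energies is a neural network potential named OrbMol v2. What meets what on the way across? Going through the plane brings C3 past O2 and C1 past C4. That is the single route you follow here. A second flat form, C3 beside C4, was left out. Apart from another methyl group on the benzene ring, para to C3, the rest of the drawing lies at the far end of the furan ring: the carbon beside O2 carries an amide, whose nitrogen holds a second benzene ring with a methyl group on each side of its point of attachment.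

The forecaster weighed the contacts in this flat form and judged it the kinder of the two, as it avoided setting methyl against methyl. The five-membered ring splayed its outer bonds, the forecaster reasoned, and gave both contacts extra room. The methyl against the small oxygen O2 seemed cheap, perhaps even weakly attractive through the methyl hydrogens. The real strain lay in the furan methyl on C4 pressing on H1, though in-plane bending could relieve part of it. Conjugation from the aryl ring into the electron-poor furan carrying the carboxamide also argued for flatness and won back some of the cost. The forecaster therefore settled on a moderate twist at the minimum, balancing the contacts against lost overlap, and on a low barrier, toward the lower middle of a narrow range. The amide and its dimethylanilide portion were set aside as too remote to matter.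

Now open the calculation and read it in order. The zero is the starting minimum, in gas-phase electronic energy. The end minus the start is 0.1 kcal/mol, too little to call one the lower. How far do the rings swing? The twist about C8-C9 passes from about 50° through 0° at the transition state to about 50°. How did the forecaster fare on that angle? The guess of 42° for the twist at the start was about 8° too narrow. Which torsion tells you the saddle point has the rings in one plane? The torsion angle C3-C8-C9-C4 measures 180° at the transition state. Which contact do you check first? At the transition state, where C3 meets O2, H5···O2 is down to 2.47 Å. And on the other side of the axis? Where C1 passes C4, H1···H6 closes to 2.15 Å in the transition state. Where does the framework give way? The angle C3-C8-C9 passes from 121° through 124° at the saddle point to 121°. Does the bond itself stretch? C8-C9 keeps the value 1.47 Å from start to end. The potential was trained to match ωB97M-V with def2-TZVPD. What does the whole passage cost? The turn takes the molecule over a 2.9 kcal/mol barrier. One starting conformer underlies the barrier. And the forecaster's figure? For the barrier the guess came to 2.3 kcal/mol, 0.6 kcal/mol too low.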